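In `C1CC12[CH:5]=[CH:1][CH:2]=[CH:7]2.COCC[CH:3]=[O:8]>>COCC[C@H:3]1[C@H:5]2C3(CC3)[C@H:7]([CH:2]=[CH:1]2)[O:8]1` two bonds have to be made, C5-C3 and C7-O8. The drawn structures show the other changes: C5-C1, C2-C7 and C3-O8 each drop to a single bond, and C1-C2 rises to a double bond. The step drawn here, read from left to right, is a hetero-Diels-Alder reaction of a diene with a heterodienophile. The carbons C5, C1, C2 and C7 belong to the five-membered ring of `[CH:1]1=[CH:5]C2([CH:7]=[CH:2]1)CC2`, which is closed by a spiro carbon that also carries a three-membered ring. The partner `COCC[CH:3]=[O:8]` brings C3 and O8 from its aldehyde group, with a methoxyethyl chain on C3. Both C5 and C7 are bonded to the spiro carbon, and the three-membered ring passes unchanged into `COCC[C@@H:3]1[O:8][C@H:7]2[CH:2]=[CH:1][C@@H:5]1C21CC1`. The ring closed by the reacting atoms at the transition state has six atoms, C5, C1, C2, C7, O8 and C3, and its shape is exo.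

How high does this saddle point stand? Does that height have one value, or does the answer depend on the kind of energy quoted? What does each added term do to it?

To begin, what follows is electronic energy at ωB97M-V/def2-TZVP on geometries from B3LYP-D3(BJ)/def2-SVP in the gas phase, with each barrier counted from the separated molecules, wherever nothing else is named. On this footing the step carries a barrier of 26.3 kcal/mol above the separated molecules, in electronic energy at ωB97M-V/def2-TZVP//B3LYP-D3(BJ)/def2-SVP in the gas phase. The first term to add is the vibrational zero point. Going from electronic energy to electronic energy with zero-point energy at B3LYP-D3(BJ)/def2-SVP in the gas phase raises the barrier, counted from the separated molecules, by 2.0 kcal/mol. The same saddle point then stands at a barrier of 28.3 kcal/mol above the separated molecules, in electronic energy with zero-point energy at ωB97M-V/def2-TZVP//B3LYP-D3(BJ)/def2-SVP in the gas phase. Thermal terms come next. Going from electronic energy to enthalpy at B3LYP-D3(BJ)/def2-SVP in the gas phase raises the barrier, counted from the separated molecules, by 1.3 kcal/mol. The step now has a barrier of 27.6 kcal/mol above the separated molecules, in enthalpy at ωB97M-V/def2-TZVP//B3LYP-D3(BJ)/def2-SVP in the gas phase. The next move brings in the free energy. Going from electronic energy to free energy (harmonic, 1 atm) at B3LYP-D3(BJ)/def2-SVP in the gas phase raises the barrier, counted from the separated molecules, by 14.8 kcal/mol. For this saddle point the calculation arrives at a barrier of 41.1 kcal/mol above the separated molecules, in free energy (harmonic, 1 atm) at ωB97M-V/def2-TZVP//B3LYP-D3(BJ)/def2-SVP in the gas phase. The low vibrational modes admit a second treatment. Going from electronic energy to free energy (low modes after Grimme, 1 atm) at B3LYP-D3(BJ)/def2-SVP in the gas phase raises the barrier, counted from the separated molecules, by 15.6 kcal/mol. That treatment leaves the step with a barrier of 41.9 kcal/mol above the separated molecules, in free energy (low modes after Grimme, 1 atm) at ωB97M-V/def2-TZVP//B3LYP-D3(BJ)/def2-SVP in the gas phase.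

The standard state of a free energy for dissolved species is a fixed reference concentration of each species, in place of the reference pressure used for a gas. Both treatments of the low modes can be restated on that reference. Going from electronic energy to free energy (harmonic, 1 M) at B3LYP-D3(BJ)/def2-SVP in the gas phase raises the barrier, counted from the separated molecules, by 12.9 kcal/mol. The step then has a barrier of 39.2 kcal/mol above the separated molecules, in free energy (harmonic, 1 M) at ωB97M-V/def2-TZVP//B3LYP-D3(BJ)/def2-SVP in the gas phase. Going from electronic energy to free energy (low modes after Grimme, 1 M) at B3LYP-D3(BJ)/def2-SVP in the gas phase raises the barrier, counted from the separated molecules, by 13.7 kcal/mol. The corresponding value is a barrier of 40.0 kcal/mol above the separated molecules, in free energy (low modes after Grimme, 1 M) at ωB97M-V/def2-TZVP//B3LYP-D3(BJ)/def2-SVP in the gas phase.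

Where does the step lead? The step has a reaction energy that comes to 2.0 kcal/mol between the minima at the two ends of the path, in electronic energy at B3LYP-D3(BJ)/def2-SVP in the gas phase. The step has a reaction energy that comes to -2.3 kcal/mol between the minima at the two ends of the path, in electronic energy at ωB97M-V/def2-TZVP//B3LYP-D3(BJ)/def2-SVP in the gas phase.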